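Question: for `C[C@@H:4](CO)[CH:3]=[O:1]>>C[C@@H:4](CO)[O+:1]=[CH-:3]`, what would someone who sees only the structures say about the barrier, the two changing bond lengths and the position of the transition state, and what does the calculation give?

The forecaster thought of an alkyl group shifting from the formyl carbon to the carbonyl oxygen. The forecaster pictured the product as a divalent carbon supported only by donation from the neighbouring oxygen. It reasoned that a strong carbonyl double bond and an ordinary carbon-carbon bond would be traded for a carbon-oxygen single bond plus that divalent carbon, so the product should lie high above the aldehyde. The transition state was therefore expected to be late. The forecaster argued that the migrating carbon would return to the formyl carbon with little resistance, so the reverse barrier should be small. The forward barrier was then expected to equal the energy gap between the two sides plus an increment. The forecaster reasoned that a secondary migrating carbon could carry some positive character in the three-centre arrangement, and it thought that the methyl group would help with that. For the geometry, the forecaster pictured the migrating carbon bridging the carbon-oxygen bond, and it expected that carbon to sit closer to the oxygen than to the formyl carbon.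

Read from the drawn structures, the reactant is `C[C@H:4]([CH:3]=[O:1])CO` and the product is `[CH-:3]=[O+:1][C@@H:4](C)CO`. C4-O1 forms and C4-C3 breaks. C4, C3 and O1 are the three reacting atoms, and they make a three-membered ring at the saddle point. C4 keeps its methyl and hydroxymethyl groups on both sides.

The data set of Grambow, Pattanaik and Green gives the saddle point and the energies at B97-D3/def2-mSVP: enthalpies in the gas phase, each side as the set optimised it. Ours, at B3LYP-D3(BJ)/def2-SVP on the set's geometries, are the bond orders (Wiberg, IAO basis), the IAO charges and any energy named at that level. The set checked that the motion of the imaginary mode fits the bonds that change, and it reports no path followed down from the saddle point.

The geometry comes before the energies. The reference values for the two bonds are C4-C3 at 1.52 Å in the reactant and C4-O1 at 1.51 Å in the product. The calculation places C4-O1 at 1.99 Å and C4-C3 at 2.13 Å at the transition state. The bond orders there describe the three-membered ring: the calculation gives a bond order of 0.30 for C4-O1, a bond order of 0.33 for C4-C3 and a bond order of 1.77 for C3-O1. On how far each has come: C4-O1 has made 30% of its change in bond order, and C4-C3 has made 67% of its change in bond order. As a single figure, on average the two forming and breaking bonds stand at 49% of their change in bond order. The question of positive character on the migrating carbon is one for the charges: the calculation gives C4 with a charge of -0.14 e in the reactant and C4 with a charge of 0.13 e at the transition state.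

Now the energies. The calculation gives a barrier above the reactant that comes to 98.4 kcal/mol. For the two sides it gives a reaction energy that comes to 56.7 kcal/mol. For the way back it gives a reverse barrier of 41.6 kcal/mol above the product. At this level, that is higher than the small reverse barrier the forecaster expected.

The verdicts, item by item. On the forming bond: the blind forecast of 1.75 Å for C4-O1 at the transition state was 0.24 Å too short. On the breaking bond: the forecast of 2.05 Å for C4-C3 was 0.08 Å too short, which counts as a hit. On the position of the saddle point: the blind forecast that the transition state would be late does not hold: the saddle point is central. On the barrier: the blind forecast of 78.0 kcal/mol for the barrier was 20.4 kcal/mol too low.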